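Two bonds have to be made in `O=[C:6]=[C:1](F)F.C1COC([C:3]#[CH:8])O1>>O=[C:6]1[C:1](F)(F)[C:3](C2OCCO2)=[CH:8]1`: C1-C3 and C6-C8. C1 is the ketene carbon that carries both fluorines, C6 is the carbon that carries the oxygen, and the two are doubly bonded on the left side of the arrow. C1-C6 drops to a single bond. C3 and C8 are the alkyne carbons: C3 bears the five-membered ring with two oxygen atoms, and C8 bears the hydrogen. C8-C3 is drawn triple on the left and double on the right. The five-membered ring and both carbon-fluorine bonds are drawn alike on the two sides. Each new bond joins a carbon of one molecule to a carbon of the other, so a ring closes: the product holds a four-membered carbon ring with a ketone group and a ring double bond. The step drawn here, read from left to right, is a [2+2] cycloaddition of a ketene with an alkyne to a cyclobutenone. How high is the saddle point between the two ends of the path? How much does that height depend on the method that evaluates the energy, with the structures left untouched? And where does the path end? Here the level is ωB97M-V/def2-TZVP//B3LYP-D3(BJ)/def2-SVP in the gas phase, energies are told in electronic energy and a barrier is measured from the complex of the two partners, save where something else is named. The climb to the saddle point comes out as a 10.3 kcal/mol barrier at ωB97M-V/def2-TZVP//B3LYP-D3(BJ)/def2-SVP in the gas phase, in electronic energy, above the complex of the two partners. The same structures can be handed to other methods. Level after level on the same structures (the saddle point and the minima on both sides, from B3LYP-D3(BJ)/def2-SVP), the barrier in electronic energy above the complex of the two partners in the gas phase reads 8.0 kcal/mol at B3LYP-D3(BJ)/def2-SVP, 9.4 kcal/mol at M06-2X/6-311+G(d,p), 9.8 kcal/mol at ωB97X-D/6-311+G(d,p) and 10.3 kcal/mol at ωB97M-V/def2-TZVP. All four numbers describe one saddle point. The level that produced the geometries serves as the yardstick for the next comparisons. With B3LYP-D3(BJ)/def2-SVP as the reference, M06-2X/6-311+G(d,p)//B3LYP-D3(BJ)/def2-SVP gives a barrier, counted from the complex of the two partners, that is 1.4 kcal/mol higher, in electronic energy in the gas phase. The second comparison runs the same way: with B3LYP-D3(BJ)/def2-SVP as the reference, ωB97X-D/6-311+G(d,p)//B3LYP-D3(BJ)/def2-SVP gives a barrier, counted from the complex of the two partners, that is 1.8 kcal/mol higher, in electronic energy in the gas phase. What remains is the end of the path, the four-membered ring itself. The step has a -68.7 kcal/mol reaction energy at B3LYP-D3(BJ)/def2-SVP in the gas phase, in electronic energy, between the minima at the two ends of the path. The path shows a -70.6 kcal/mol reaction energy at ωB97M-V/def2-TZVP//B3LYP-D3(BJ)/def2-SVP in the gas phase, in electronic energy, between the minima at the two ends of the path.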